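Look at the drawn structures before anything else. The reactant `[CH3:7][n:4]1[cH:5][cH:3][n:1][cH:2]1` is a five-membered ring with two nitrogens, N1 and N4, and three ring carbons that each carry a hydrogen. The methyl carbon C7 sits on N4. Next to N4 on one side stands C2, which lies between the two nitrogens, and on the other side C5. In the product `[CH3:7][CH:2]1[N:1]=[CH:3][CH:5]=[N:4]1` the methyl group sits on C2, which keeps its hydrogen and has four single bonds.

Which bonds have to change? C7-N4 breaks and C7-C2 forms. N4 and C2 are bonded to each other, so the three reacting atoms make a ring of three at the saddle point. In the product as drawn, the ring holds two carbon-nitrogen double bonds, one at N1 and one at N4.

What would you say with the structures alone? A forecaster did just that. The forecaster reasoned that the product gives up the special stabilisation of the reactant ring and should therefore lie above the reactant. It reasoned that the transition state should then look more like the product than like the reactant. The forecaster pictured the methyl group as a fragment bridging N4 and C2, and it thought that nothing in the group could assist the shift. The forecaster held that such a shift would be costly in itself, and it expected the ring's loss of stabilisation to add to the cost. For the geometry it expected C7 to stand roughly equally distant from both ring atoms, and it guessed that the forming bond would be somewhat shorter than the breaking one. It also expected the forming bond to be further along in bond order.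

Now the saddle point itself. How long are the two bonds to C7 there? The calculation gives 1.91 Å for C7-C2 and 1.89 Å for C7-N4 at the transition state. For the forming bond, the forecast of 2.00 Å for C7-C2 came out 0.09 Å too long, which counts as a hit. For the breaking bond, the forecast of 2.05 Å for C7-N4 came out 0.16 Å too long. As yardsticks you have C7-N4 measuring 1.44 Å in the reactant as the data set optimised it and C7-C2 measuring 1.52 Å in the product as the data set optimised it.

How far has each bond come? A word on the yardstick: bond orders are Wiberg bond orders in the IAO basis and charges are IAO charges, at B3LYP-D3(BJ)/def2-SVP on the data set's geometries. The calculation then gives a C7-C2 bond order of 0.45 at the transition state and a C7-N4 bond order of 0.46. As shares of the whole change, C7-C2 has made 46% of its change in bond order, and C7-N4 has made 55% of its change in bond order. The blind forecast that C7-C2 would be further along than C7-N4 at the transition state has the numbers leaning against it: they put C7-N4 ahead, though not by enough on every measure for a firm call. Where does that place the transition state between the two sides? By the calculation, the saddle point is central.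

Does the methyl carbon change its charge in the bridge? The calculation gives C7 with a charge of -0.29 e in the reactant as the data set optimised it and C7 with a charge of -0.28 e at the transition state.

Only now the energies, and the convention for them: unless something else is named, an energy here is an electronic energy with zero-point energy at ωB97X-D3/def2-TZVP in the gas phase, and a barrier is counted from the reactant as the data set optimised it. The energies at ωB97X-D3/def2-TZVP are those of the data set of Grambow, Pattanaik and Green; the set checked that the motion of the imaginary mode fits the bonds that change and reports no path followed down from the saddle point; bond orders, charges and any energy named at B3LYP-D3(BJ)/def2-SVP are ours, on the data set's geometries. How high is the climb? The calculation gives a barrier of 61.4 kcal/mol in electronic energy with zero-point energy at ωB97X-D3/def2-TZVP in the gas phase (above the reactant as the data set optimised it). On that number, the blind forecast of 72.0 kcal/mol for the barrier in electronic energy with zero-point energy at ωB97X-D3/def2-TZVP in the gas phase (above the reactant as the data set optimised it) came out 10.6 kcal/mol too high. How do the two sides compare? The calculation gives a reaction energy of 11.8 kcal/mol in electronic energy with zero-point energy at ωB97X-D3/def2-TZVP in the gas phase (between the two sides as the data set optimised them). And the way back? For it the calculation gives a reverse barrier of 49.6 kcal/mol in electronic energy with zero-point energy at ωB97X-D3/def2-TZVP in the gas phase (above the product as the data set optimised it).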